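Start with the drawings. The reactant is `COC(C)(C)[C@@H](N)[C@@H](C)O`, and with the reacting atoms labelled it reads `C[O:2][C:8](C)(C)[C@@H:6](N)[C@@H:4](C)O`. The methoxy oxygen O2 sits on C8, the carbon that also carries two methyl groups. Next along the chain is C6, which bears the amino group, and then C4, which bears a methyl group and the hydroxyl group. The product is `C[O:2][C@@H:6](N)[C:8](C)(C)[C@@H:4](C)O`. Here O2 is attached to C6, and C8 now stands between C6 and C4.

Which bonds have to change to get from one drawing to the other? C8-O2 breaks and C6-O2 forms, so the methoxy group moves over to the neighbouring carbon. C6-C4 breaks and C8-C4 forms, so the carbon with the hydroxyl group moves the opposite way. Two neighbours on C6 and C8 trade places, while the link between C6 and C8 stays as drawn. At the transition state the reacting atoms form a ring of four atoms.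

How high is the barrier for such a swap, and what can be said before this molecule itself goes through a calculation? A set of related reactions gives a starting point.

The members of the class share this much: C8-C4 and C6-O2 form, and C6-C4 and C8-O2 break, from one reactant molecule, in the RGD1 data set, computed anew at B3LYP-D3(BJ)/def2-SVP. Nothing else is shared by rule. The numbers of the class are counted over the 57 reactions of this class from the RGD1 data set that we have computed anew, each with a path of our own that joins its two ends.

A word on conventions is due now that energies come in: the level is ωB97M-V/def2-TZVP//B3LYP-D3(BJ)/def2-SVP in the gas phase and the energies are given in electronic energy, unless something else is named; a barrier is counted from the minimum at the reactant end of the path.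

How good is this set as a guide to its own members? The test yields a mean absolute error of 4.1 kcal/mol for the card's own estimate of the barrier in electronic energy (the median of the other members), each member left out in turn. As a count, for 32% of the members the left-out estimate lies within two kcal/mol of the calculated barrier.

Where does the anchor itself lie? Over these reactions the calculations give a median barrier of the class of 86.7 kcal/mol in electronic energy above the minimum at the reactant end of the path.

Now to the amino alcohol at hand. For it, the class card's estimate of 86.6 kcal/mol for the barrier in electronic energy above the minimum at the reactant end of the path at ωB97M-V/def2-TZVP//B3LYP-D3(BJ)/def2-SVP in the gas phase, made without this reaction, came out 5.0 kcal/mol too low. The molecule's own path has a barrier of 91.6 kcal/mol in electronic energy above the minimum at the reactant end of the path at ωB97M-V/def2-TZVP//B3LYP-D3(BJ)/def2-SVP in the gas phase. From one end of that path to the other, the result is a reaction energy of -4.0 kcal/mol in electronic energy between the minima at the two ends of the path at ωB97M-V/def2-TZVP//B3LYP-D3(BJ)/def2-SVP in the gas phase.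

What does the four-atom ring look like at the top? Among the related saddle points, the carbon-carbon bond being made spans a 10th-percentile C8-C4 length of 2.06 Å at the transition states of the class to a 90th-percentile C8-C4 length of 2.33 Å. The carbon-oxygen bond being made shows a median C6-O2 length of 2.38 Å.

How do the length estimates do for this reaction, bond by bond? For the two bonds being made, the class card's estimate of 2.15 Å for C8-C4 at the transition state, made without this reaction, came out 0.13 Å too short, and the class card's estimate of 2.39 Å for C6-O2 at the transition state, made without this reaction, came out 0.13 Å too long. For the two bonds being given up, the class card's estimate of 2.23 Å for C6-C4 at the transition state, made without this reaction, came out 0.01 Å too long, and the class card's estimate of 2.17 Å for C8-O2 at the transition state, made without this reaction, came out 0.14 Å too short. The optimised saddle point of this reaction has 2.28 Å for C8-C4 and 2.26 Å for C6-O2 and 2.22 Å for C6-C4 and 2.31 Å for C8-O2 at the transition state.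

Lengths alone leave open how far the exchange has gone. For that, by bond order is meant the Wiberg bond order in the IAO basis, at B3LYP-D3(BJ)/def2-SVP. On the oxygen side, at the transition state, C6-O2 is less advanced than C8-O2. On the carbon side, at the transition state, C8-C4 is less advanced than C6-C4. As for its place along the path, the saddle point is central.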